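In `CC(C)[CH2:7][N+:6]#[C-:4]>>CC(C)[CH2:7][C:4]#[N:6]`, the left side shows a branched chain that ends at the methylene carbon C7. C7 carries two hydrogens and an isopropyl group, and its fourth bond goes to N6. The branching carbon of the isopropyl group is the direct neighbour of C7, and that carbon holds two methyl groups. N6 is tied by a triple bond to C4, the terminal carbon of the isocyano group, and C4 carries nothing else. As drawn, N6 bears the formal plus and C4 the formal minus.

Which atoms change partners? Setting the two sides against each other settles it. On the right, C7 is bonded to C4, and N6 stands at the end of a cyano group. So C7-C4 forms and C7-N6 breaks.

What stays in place? The four carbons of the isobutyl group, C7 among them, keep their connections to each other, and the two hydrogens stay on C7. The carbon-nitrogen triple bond stands on both sides as drawn, so the two-atom unit keeps it and turns end for end. Both sides hold the same atoms in the same number, so the step is an isomerisation in which nothing enters or leaves.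

What do the drawn charges do? The formal plus and minus of the left side are gone on the right, where every atom is neutral as drawn. The carbon skeleton on the right holds all five carbons, with N6 at its end.

How high is the saddle point between these two structures?

Each number in a solvent rests on single points at the gas-phase geometries, in electronic energy at B3LYP-D3(BJ)/def2-SVP, and is set against the gas phase; the barrier is counted from the minimum at the reactant end of the path; up to 0.5 kcal/mol counts as about the same. The calculation gives this step a barrier of 44.1 kcal/mol in the gas phase.

In acetonitrile the conductor-like model raises the barrier by 0.4 kcal/mol and SMD lowers it by 0.1 kcal/mol: both count as about the same as in the gas phase.

In toluene the conductor-like model raises the barrier by 0.2 kcal/mol and SMD leaves it unchanged to the tenth of a kcal/mol: both count as about the same as in the gas phase.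

Acetonitrile and toluene leave the barrier about where the other does, 0.2 kcal/mol apart, both in the conductor-like model.

By charge is meant the IAO charge. The labelled atoms are the methylene carbon C7, the nitrogen N6 and the terminal carbon C4 of the isocyano group as drawn, and at them C7-C4 forms and C7-N6 breaks. Signs aside, the labelled atoms bear about as much charge at the transition state as at the reactant end of the path. In every 100 steps computed alike whose labelled atoms bear about as much charge, signs aside, at the transition state, acetonitrile in the conductor-like model lowers the barrier in 51, raises it in 16 and leaves it about the same in 33: this step belongs to the 33 with about the same barrier; in SMD acetonitrile leaves this step's barrier about the same.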